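Start with what the drawing shows and nothing beyond it. The first partner is `CC(C)[O-:3]`: O3 carries a formal negative charge and is bonded to one carbon, which bears two methyl groups and one hydrogen. The second partner is `Fc1ccc([CH2:4][Br:8])cc1`: C4 is a methylene carbon, bonded to two hydrogens, to Br8 and to a carbon of a six-membered ring. A fluorine sits on that ring, opposite the carbon that holds C4. The products are `CC(C)[O:3][CH2:4]c1ccc(F)cc1` and `[Br-:8]`. Comparing the two sides, O3-C4 forms and C4-Br8 breaks. The ring, the fluorine and the isopropyl group are drawn the same on both sides.

That leaves several things open, and none of them can be read off a drawing. Does the exchange at C4 happen in a single passage, or is there a resting place on the way? Where along the passage does the top of the energy lie? How high is that top? And how far has each of the two bonds come at any given place?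

On the shape of the passage, the path runs in one stage.

Before any bond can be followed, the yardstick has to be fixed: by bond order is meant the Wiberg bond order in the IAO basis. The energies need their convention as well: barriers are counted from the complex of the two partners; the geometries were optimised in that medium too; unless something else is named they are given in electronic energy, in a conductor-like polarizable continuum model of acetonitrile, at B3LYP-D3(BJ)/ma-def2-SVP (with p functions on hydrogen).

Now to the reactant side of the path. What has to be known there is the distance from O3 to C4, the grip that Br8 still has on C4, and the price paid. In the calculation, 26% into the stretch of the path in which the bonds change, the electronic energy at B3LYP-D3(BJ)/ma-def2-SVP (with p functions on hydrogen) in a conductor-like polarizable continuum model of acetonitrile stands at 2.4 kcal/mol above the complex of the two partners; O3-C4 is 2.62 Å long (bond order 0.09), C4-Br8 is 2.15 Å long (0.75).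

Where, then, is the top? As computed, the transition state comes at 33% of the stretch of the path in which the bonds change. As for its character, judged by how far the bond changes have come, the transition state is early.

How high is it? The path's own answer is a barrier in electronic energy above the complex of the two partners at B3LYP-D3(BJ)/ma-def2-SVP (with p functions on hydrogen) in a conductor-like polarizable continuum model of acetonitrile that comes to 2.6 kcal/mol. A sceptic wants a second opinion on the same geometries, and that opinion is a barrier in electronic energy above the complex of the two partners at ωB97M-V/def2-TZVP//B3LYP-D3(BJ)/ma-def2-SVP (with p functions on hydrogen) in a conductor-like polarizable continuum model of acetonitrile that comes to 4.9 kcal/mol.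

Beyond the top, the question is where each bond reaches the middle of its change. For the oxygen side, O3-C4 is half changed at 63% of the stretch of the path in which the bonds change. For the bromine side, C4-Br8 is half changed at 47% of that stretch.

What remains to look at is the product end. Is Br8 still bound to C4 in any countable sense there, what length has the ether linkage at O3 reached, and where does the energy stand? The optimised path has its answer: 96% into the stretch of the path in which the bonds change, the electronic energy at B3LYP-D3(BJ)/ma-def2-SVP (with p functions on hydrogen) in a conductor-like polarizable continuum model of acetonitrile stands at 33.7 kcal/mol below the complex of the two partners; O3-C4 is 1.59 Å long (bond order 0.85), C4-Br8 is 2.99 Å long (0.03).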